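Let us put the step on the board: `C[C:11]1=[CH:7][CH2:12][CH2:6][CH:1]=[C:5]1F.Cl[C:13]#[CH:9]>>C[c:11]1[cH:7][cH:12][cH:6][cH:1][c:5]1F.Cl[CH:13]=[CH2:9]`. Two bonds have to form, H12-C9 and H6-C13, and two have to break, H12-C12 and C6-H6. C12 and C6 each give up a hydrogen, H12 moves onto C9 and H6 moves onto C13. C9-C13, drawn triple on the left, is drawn double on the right. As drawn, from left to right, this step is a transfer of two hydrogens from a cyclohexadiene to an alkyne, drawn as one step.

How high is the saddle point of this step? When one of us quotes "the barrier", which number is meant? How far does that number move with the kind of energy, and how far with the level of theory, on one and the same set of structures? And where does the step end?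

Let us fix our footing: the level is ωB97M-V/def2-TZVP//B3LYP-D3(BJ)/def2-SVP in the gas phase, the energies are given in electronic energy and a barrier is counted from the separated molecules, unless something else is named. On that footing the saddle point carries a 32.8 kcal/mol barrier in electronic energy above the separated molecules at ωB97M-V/def2-TZVP//B3LYP-D3(BJ)/def2-SVP in the gas phase.

Now we walk through the kinds of energy on this same saddle point. With zero-point energy included, we write a 29.9 kcal/mol barrier in electronic energy with zero-point energy above the separated molecules at ωB97M-V/def2-TZVP//B3LYP-D3(BJ)/def2-SVP in the gas phase. Enthalpy comes next, with a 29.4 kcal/mol barrier in enthalpy above the separated molecules at ωB97M-V/def2-TZVP//B3LYP-D3(BJ)/def2-SVP in the gas phase. Free energy with harmonic vibrations gives us a 40.4 kcal/mol barrier in free energy (harmonic, 1 atm) above the separated molecules at ωB97M-V/def2-TZVP//B3LYP-D3(BJ)/def2-SVP in the gas phase.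

Now the soft vibrations. In the treatment of low modes after Grimme, the entropy of each vibration lies between that of a harmonic oscillator and that of a free rotor, the softer vibrations lying closer to the rotor, while zero-point energy and enthalpy stay harmonic. Treated that way, the saddle point has a 41.1 kcal/mol barrier in free energy (low modes after Grimme, 1 atm) above the separated molecules at ωB97M-V/def2-TZVP//B3LYP-D3(BJ)/def2-SVP in the gas phase.

The standard state is our remaining choice. For the other standard state we have a 38.5 kcal/mol barrier in free energy (harmonic, 1 M) above the separated molecules at ωB97M-V/def2-TZVP//B3LYP-D3(BJ)/def2-SVP in the gas phase and a 39.2 kcal/mol barrier in free energy (low modes after Grimme, 1 M) above the separated molecules at ωB97M-V/def2-TZVP//B3LYP-D3(BJ)/def2-SVP in the gas phase.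

Next we keep the geometries and exchange the functional. Level after level on the same structures (the saddle point and the minima on both sides, from B3LYP-D3(BJ)/def2-SVP), the barrier in electronic energy above the separated molecules in the gas phase reads 22.0 kcal/mol at B3LYP-D3(BJ)/def2-SVP, 32.8 kcal/mol at M06-2X/def2-TZVP, 30.9 kcal/mol at ωB97X-D/def2-TZVP and 32.8 kcal/mol at ωB97M-V/def2-TZVP. Taking the geometry's own level as our reference, from B3LYP-D3(BJ)/def2-SVP to M06-2X/def2-TZVP//B3LYP-D3(BJ)/def2-SVP the barrier, counted from the separated molecules, rises by 10.8 kcal/mol; both barriers are in electronic energy in the gas phase. Likewise, from B3LYP-D3(BJ)/def2-SVP to ωB97X-D/def2-TZVP//B3LYP-D3(BJ)/def2-SVP the barrier, counted from the separated molecules, rises by 8.9 kcal/mol; both barriers are in electronic energy in the gas phase.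

Where does the step lead? The path shows a -58.3 kcal/mol reaction energy in electronic energy between the minima at the two ends of the path at ωB97M-V/def2-TZVP//B3LYP-D3(BJ)/def2-SVP in the gas phase. The same path shows a -62.4 kcal/mol reaction energy in electronic energy between the minima at the two ends of the path at B3LYP-D3(BJ)/def2-SVP in the gas phase.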